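`[Pd+:8]([c:6]1cc(F)cnc1N1C[C@@H](C)N(C(CCCc2c3ccc[n:1]c3ccc2)=O)CC1)(<-[OH:5][B-:4](O)([c:3]1cccs1)O)<-[P:7](C(C)C)(C(C)C)C(C)C`

A: Two aryl groups take part: a fluoropyridine ring sits on Pd8 through C6, and a thiophene ring sits on B4 through C3. `[Pd+:8]([c:6]1cc(F)cnc1N1C[C@@H](C)N(C(CCCc2c3ccc[n:1]c3ccc2)=O)CC1)(<-[OH:5][B-:4](O)([c:3]1cccs1)O)<-[P:7](C(C)C)(C(C)C)C(C)C>>[Pd:8]([c:6]1c(N2CCN([C@H](C)C2)C(=O)CCCc2cccc3[n:1]cccc23)ncc(c1)F)(<-[P:7](C(C)C)(C(C)C)C(C)C)(<-[OH:5][B:4](O)O)[c:3]1sccc1`

B: Pd8 carries triisopropylphosphine through P7. O5 links Pd8 to B4 and carries H5, and B4 also holds two hydroxyl groups. The drawing leaves it out, but C3 bridges B4 and Pd8 from the start.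

A: What kind of step is this?

B: The step is an aryl transfer from boron to palladium (a transmetalation).

A: Which bonds change?

B: Pd8-C3 forms and C3-B4 breaks.

A: Where do the numbers come from?

B: The structures and energies come from OrbMol v2 (a neural network potential).

A: The forecaster, given only the drawing, took palladium for a cationic square-planar centre and judged that the ready-made ring of palladium, O5, boron and C3 needed little reorganisation. It reasoned that the electron-rich thiophene and the anionic boron made C3 strongly nucleophilic, and that the carbon-boron bond ought to break easily. It pictured the ipso carbon sliding onto palladium while boron flattened and O5 weakened into a neutral donor opposite the aryl. It counted the cost as mainly bond stretching and some crowding from the isopropyl groups, and it looked for a modest barrier. It judged the step clearly downhill, though a weakly held boric acid limited the gain. It placed the saddle point fairly early to central.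

B: The zero is the starting form, in gas-phase electronic energy, except where stated. On that scale the step passes through a saddle point 12.9 kcal/mol above the start in electronic energy. The path began from a single starting conformer. For the barrier in electronic energy the forecast was 9.0 kcal/mol, 3.9 kcal/mol too low.

A: And in free energy?

B: The crossing costs 11.4 kcal/mol as the free energy of activation at 298 K (Grimme's treatment of low modes). Counted from the start, the final form is 9.3 kcal/mol lower in electronic energy. The forecast of -20.0 kcal/mol for the end minus the start in electronic energy proved 10.7 kcal/mol too low.

A: What does the saddle point look like?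

B: At the saddle point the four atoms on Pd8 pair off, C3 across from P7 and O5 across from C6. Pd8-C3 comes to 2.11 Å at the transition state, against 2.35 Å at the start and 2.03 Å at the end. On the forming bond at the saddle point the forecaster gave 2.20 Å, which is 0.09 Å too long. C3-B4 is 1.66 Å at the start and 2.02 Å in the transition structure. For the breaking bond at the saddle point the forecast stood at 1.85 Å, 0.17 Å too short. The total of the angles between the oxygens at B4 is 332° at the start, 344° at the transition state and 360° at the end.

A: The pyridine ring also bears a piperazine, whose far nitrogen leads through an amide and a carbon chain to the quinoline holding N1. Does that nitrogen meet H5?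

B: The contact H5···N1 is 2.2 Å at the start, 5.1 Å at the saddle point and 1.8 Å at the end.

A: What stands behind these energies?

B: The potential mimics ωB97M-V with def2-TZVPD.

A: And the rest of the cycle?

B: The other steps of the cycle were not calculated.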